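Which bonds must be made and broken in `CCO/[CH:4]=[N:5]/[CH3:7]>>CCO[C-:4]=[N+:5]=[CH2:7].[H][H]`? A class here gathers steps in which the same bonds change; in this step a hydrogen-hydrogen bond forms, two carbon-hydrogen bonds break and a carbon-nitrogen single bond becomes a double bond; its fellow members are steps that start from one molecule, from two public data sets, recomputed here. Of a structure only the changing bonds, and which of them have an atom in common, decide on membership; 7 non-hydrogen atoms is the largest member's size.

H4-H7 has to be made, and C4-H4 and C7-H7 have to be broken. One neutral open-chain molecule, `CCO/[CH:4]=[N:5]/[CH3:7]`, is the reactant, and it carries no formal charge on any atom. C4 bears three things: the hydrogen H4, which is its only hydrogen, an ethoxy group joined through oxygen, and a double bond to N5. N5 bears no hydrogen; its remaining bond is a single bond to C7. C7 is a methyl carbon, and H7 is one of its three hydrogens. The two hydrogens that pair up stand on different carbons, with N5 between those carbons. Two molecules come out of the step. One is `[H][H]`, made of H4 and H7 alone. The other is `CCO[C-:4]=[N+:5]=[CH2:7]`, in which N5-C7 rises to a double bond. N5 now bears two double bonds and a formal positive charge. C4 now bears a formal negative charge and has no hydrogen. C7 is a methylene end with two hydrogens.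

Gas phase, electronic energies, barriers from the minimum at the reactant end of the path; the geometries come from B3LYP-D3(BJ)/def2-SVP. The barrier of this step: 79.4 kcal/mol at B3LYP/def2-SVP; 78.4 kcal/mol at B3LYP-D3(BJ)/def2-SVP; the move, -1.0 kcal/mol. Over 49 steps of the class, computed alike, that change has a median of -1.6 kcal/mol; its middle eight tenths run from -2.1 kcal/mol to -1.2 kcal/mol: this step lies over the upper end of that span. In eight of ten or more of these steps the class's median, added to the barrier at B3LYP/def2-SVP, gave the barrier at B3LYP-D3(BJ)/def2-SVP to within 0.5 kcal/mol: on a next step of the class computed alike allow for that much. Left as it stands, this step's 79.4 kcal/mol at B3LYP/def2-SVP lies 1.0 kcal/mol from its barrier at B3LYP-D3(BJ)/def2-SVP; adding the median gives 77.8 kcal/mol and leaves 0.6 kcal/mol: outside the allowance. This step belongs to the 49 steps counted.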